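`CCC(=O)[C@H:7]1[CH2:8][C:9](C(F)(F)F)=[N:1]1>>CCC(=O)/[CH:7]=[N:1]/[C:9](C(F)(F)F)=[CH2:8]`

`Fc1ccc([C@@H:7]2[CH2:8][C:9](C(F)(F)F)=[N:1]2)cc1>>Fc1ccc(/[CH:7]=[N:1]/[C:9](C(F)(F)F)=[CH2:8])cc1`

The pair shown is made of two reactions of a single class: from left to right as drawn, a four-electron ring opening of a 1-azetine each time.

One group is changed between the two drawings: C7 carries a propanoyl group in the propanoyl member and a 4-fluorophenyl group in the 4-fluorophenyl member. The left-hand side of each reaction is a four-membered ring with one carbon-nitrogen double bond. Its ring atoms run N1, C7, C8, C9 and back to N1, and the double bond lies between C9 and N1. The right-hand side of each reaction is an open chain running C7, N1, C9, C8, with a methylene end at C8. In both members C8-C7 breaks, and the ring is gone. C8-C9 rises to a double bond. N1-C7 rises to a double bond. C9-N1 drops to a single bond. The changed group sits directly on C7 on each side. On the left-hand side C7 is one end of the bond that breaks, and on the right-hand side it is one end of the new double bond to N1. In the propanoyl member the atom joined to C7 is the carbonyl carbon, with the oxygen and the ethyl end of the group further off. In the 4-fluorophenyl member the atom joined to C7 is a ring carbon, and the fluorine stands further off, on the ring carbon opposite. C7 is a stereocentre on the left-hand side and is none on the right-hand side.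

For both members the reaction energy is taken between the reactant and the product, each at its lowest located minimum, right-hand side less left-hand side; reaction energies are ranked with their signs, the more negative being the lower, and not ranked at 1.0 kcal/mol or less apart; the four numbers rest on the structures optimised in the gas phase; the level B3LYP-D3(BJ)/def2-SVP and electronic energy are common to the four reaction energies. The propanoyl member's reaction energy in the gas phase amounts to -10.0 kcal/mol, the 4-fluorophenyl member's to -15.5 kcal/mol; the two differ by 5.5 kcal/mol, with the 4-fluorophenyl member the lower. The reaction energies in a conductor-like polarizable continuum model of acetonitrile are -8.6 kcal/mol (the propanoyl member) and -13.9 kcal/mol (the 4-fluorophenyl member); the 4-fluorophenyl member's reaction energy is the lower of the two, by 5.3 kcal/mol. On paper, the 4-fluorophenyl member's reaction forwards and the propanoyl member's backwards add up to an exchange, whose energy is the 4-fluorophenyl member's reaction energy less the propanoyl member's. On going from the gas phase to the conductor-like model of acetonitrile the reaction energy of the propanoyl member shifts by +1.4 kcal/mol, the one of the 4-fluorophenyl member by +1.6 kcal/mol: the difference goes from -5.5 kcal/mol to -5.3 kcal/mol, a change of 0.2 kcal/mol. For 313 pairs from 264 reactions of the class, a pair's difference changes by a median of 0.4 kcal/mol, against 0.9 kcal/mol for a reaction energy alone, both as sizes; in eight pairs out of ten the change is 0.8 kcal/mol or less; for the 232 pairs that can be ranked in the gas phase, the ranking in the conductor-like model of acetonitrile is the same in 218, reversed in none and too close to call in 14; that count includes this pair. Given a further pair from this class, the difference in the gas phase serves as the estimate in the conductor-like model of acetonitrile, to within 0.8 kcal/mol eight times out of ten; of the 232 ranked pairs the ranking survives in 218; single reaction energies are shifted at least twice as much, 0.9 kcal/mol against 0.4 kcal/mol in the median; the 0.8 kcal/mol reflects how the differences scatter, not how accurate the continuum model is. For this pair the rule is off by 0.2 kcal/mol, a miss within the 0.8 kcal/mol that covers eight pairs in ten; and the 4-fluorophenyl member keeps the lower reaction energy from the gas phase to the conductor-like model of acetonitrile.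

How often such an estimate holds was counted on some computed cases of the class; for further cases it may hold less often.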